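In `C/[CH:4]=[CH:8]/[CH2:9][SiH2:7]c1ccccc1`, the silicon atom Si7 bears a phenyl ring, two hydrogens and the methylene carbon C9. C9 is attached to C8, and C8 is joined by a double bond to C4, which carries a methyl group and one hydrogen; C8 itself carries one hydrogen. As drawn, the double bond is trans: the methyl group on C4 and the methylene carbon C9 on C8 lie on opposite sides of it. The product of the step is drawn as `C[C@H:4]([CH:8]=[CH2:9])[SiH2:7]c1ccccc1`. The step drawn here, read from left to right, is a 1,3-silyl shift of an allylsilane.

The three carbons C9, C8 and C4 form the chain on which all the changes take place, and silicon is bonded to one end of it in the reactant and to the other end in the product. C8, in the middle, remains bonded to both its carbon neighbours in both structures. Si7-C9 breaks, and Si7-C4 forms, a new bond from silicon to the carbon that carries the methyl group. In the same step, C8-C4 drops to a single bond and C9-C8 rises to a double bond. The phenyl ring, the two hydrogens on silicon and the methyl group take part in none of these changes, and no hydrogen passes from one atom to another, so reactant and product are isomers. New in the product is a vinyl group made up of C8 and C9, with C9 a terminal methylene that has two hydrogens. This vinyl group stands on C4, which now bears silicon, methyl, vinyl and one hydrogen: four different groups, so C4 is a stereocentre, drawn with one configuration.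

Barriers from the reactant at its lowest located minimum, in electronic energy, in the gas phase, on geometries optimised at B3LYP-D3(BJ)/def2-SVP. 49.2 kcal/mol at B3LYP/def2-SVP, 48.7 kcal/mol at B3LYP-D3(BJ)/def2-SVP: this step's barrier moves by -0.5 kcal/mol between the two. Of its class 34 steps are computed alike: for them that move has a median of -1.9 kcal/mol, and eight of ten lie between -2.8 kcal/mol and -0.3 kcal/mol: this step lies inside that span. Add the class's median to a barrier at B3LYP/def2-SVP: in eight of ten or more of these steps the sum lay within 1.6 kcal/mol of the barrier at B3LYP-D3(BJ)/def2-SVP; on a next step of the class allow for as much. For this step the sum is 47.3 kcal/mol and the barrier at B3LYP-D3(BJ)/def2-SVP 48.7 kcal/mol: 1.4 kcal/mol apart, within the allowance.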